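`Brc1ccc(/[CH:3]=[CH:2]/[CH2:7][B:8]2OCCO2)cc1>>Brc1ccc([C@H:3]([CH:2]=[CH2:7])[B:8]2OCCO2)cc1`

`C1COC(/[CH:3]=[CH:2]/[CH2:7][B:8]2OCCO2)O1>>C1COC([C@@H:3]([CH:2]=[CH2:7])[B:8]2OCCO2)O1`

The two reactions drawn here belong to one class: read from left to right, each is a 1,3-borotropic shift of an allylboron compound.

The single change between the two structures is the group on C3: a 4-bromophenyl group in the 4-bromophenyl member, a 1,3-dioxolan-2-yl group in the 1,3-dioxolan-2-yl member. The 4-bromophenyl group is a benzene ring with bromine opposite the point of attachment. The 1,3-dioxolan-2-yl group is a saturated five-membered ring of three carbons and two oxygens, attached through the carbon between the oxygens. The rest of the two starting materials is drawn alike. Each has a three-carbon chain with a double bond between C3 and C2 and a single bond between C2 and C7, and the methylene end, C7, carries boron, B8. The ring on boron is also five-membered, made of the boron, two oxygens and two carbons, and no bond in it changes.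

Both reactions make and break the same bonds: B8-C3 forms and B8-C7 breaks. C2-C3 drops to a single bond, and C7-C2 rises to a double bond. The changed group sits directly on C3, an atom that gains a bond to boron. In each product, C3 carries a hydrogen, the boron ring, the changed group and a vinyl group made of C2 and C7.

No structure is optimised anew for the other kind of energy: geometries and harmonic frequencies are those of B3LYP-D3(BJ)/def2-SVP; the zero of both barriers is the reactant at its lowest located minimum; all barriers here come from one level, B3LYP-D3(BJ)/def2-SVP, in the gas phase; at 1.0 kcal/mol or less a gap counts as too close to call; a free energy here means 298.15 K and an ideal gas at 1 atm for every molecule.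

The barriers in electronic energy are 42.0 kcal/mol for the 4-bromophenyl member and 38.6 kcal/mol for the 1,3-dioxolan-2-yl member; between the two lies a gap of 3.4 kcal/mol, the 1,3-dioxolan-2-yl member being the lower.

In free energy the calculation gives 44.1 kcal/mol for the 4-bromophenyl member and 41.6 kcal/mol for the 1,3-dioxolan-2-yl member; the 1,3-dioxolan-2-yl member's is the lower by 2.5 kcal/mol.

Between electronic energy and free energy the two barriers move by +2.1 kcal/mol (the 4-bromophenyl member) and +3.0 kcal/mol (the 1,3-dioxolan-2-yl member); the gap, the 1,3-dioxolan-2-yl member's barrier less the 4-bromophenyl member's, goes from -3.4 kcal/mol to -2.5 kcal/mol: a move of 0.9 kcal/mol.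

For the 90 pairs counted in this class, which 91 reactions make up, a barrier's move has a median size of 2.5 kcal/mol, a gap's move one of 0.6 kcal/mol, and eight of ten gaps move by no more than 1.0 kcal/mol; among the 56 pairs with a called gap in electronic energy the order is the same in free energy for 52, the other way round for none and too close to call for 4; the count holds this pair too.

When a further pair of the class is taken up, the estimate of the gap in free energy is the gap in electronic energy, to within 1.0 kcal/mol in eight cases of ten; the barriers themselves move at least twice as far: 2.5 kcal/mol in the median against 0.6 kcal/mol; the 1.0 kcal/mol comes from the spread of the gaps' moves and holds nothing of the error of the harmonic treatment.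

With 0.9 kcal/mol, the move of this pair's gap lies within the 1.0 kcal/mol that eight of ten keep; the order of the two holds, with the 1,3-dioxolan-2-yl member the lower in electronic energy as in free energy.

How often such an estimate holds was counted on some computed cases of the class; for further cases it may hold less often.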